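`C[N+:9](C)([C@@H:4](CCC(F)F)[CH3:2])[O-:5]`

I start at N9. It carries two methyl groups, the oxide oxygen O5 and the carbon C4. N9 bears the positive formal charge and O5 the negative one. C4 holds one hydrogen, the methyl carbon C2 and a chain of two methylene groups that ends in a difluoromethyl group. One of the hydrogens on C2 is H2. Now the step as drawn: `C[N+:9](C)([C@@H:4](CCC(F)F)[CH3:2])[O-:5]>>FC(F)CC[CH:4]=[CH2:2].C[N:9](C)[OH:5]`.

The step drawn here, read from left to right, is a Cope elimination.

I read the changes off the two sides. H2-O5 forms. H2-C2 breaks. C4-N9 breaks. C2-C4 rises to a double bond. One molecule becomes two, and both are neutral.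

Before any number, I set down what a forecaster made of these structures. The forecaster reasoned that the hydrogen would leave a fairly strong carbon-hydrogen bond for a highly basic oxygen. It thought the difluoromethyl group would sit too far away to influence the reacting centres strongly. For the energy of the whole step, the forecaster reasoned that a new carbon-carbon pi bond and a strong oxygen-hydrogen bond should repay the two bonds lost. It argued that turning the charge-separated oxide into two neutral molecules should release energy as well.

I need an energy now. Energies are given in electronic energy at ωB97M-V/def2-TZVP//B3LYP-D3(BJ)/def2-SVP in the gas phase and a barrier is counted from the reactant at its lowest located minimum, unless something else is named.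

The calculation gives a barrier of 28.4 kcal/mol at ωB97M-V/def2-TZVP//B3LYP-D3(BJ)/def2-SVP in the gas phase, in electronic energy, above the reactant at its lowest located minimum. The blind forecast of 28.0 kcal/mol for the barrier in electronic energy above the reactant at its lowest located minimum at ωB97M-V/def2-TZVP//B3LYP-D3(BJ)/def2-SVP in the gas phase proved 0.4 kcal/mol too low, which counts as a hit.

How much does that number move with the method? Level after level on the same structures (the saddle point and the minima on both sides, from B3LYP-D3(BJ)/def2-SVP), the barrier in electronic energy above the reactant at its lowest located minimum in the gas phase reads 20.5 kcal/mol at B3LYP-D3(BJ)/def2-SVP, 21.7 kcal/mol at B3LYP/6-31G(d), 21.6 kcal/mol at B3LYP-D3(BJ)/def2-TZVP, 27.5 kcal/mol at ωB97X-D/6-311+G(d,p) and 28.4 kcal/mol at ωB97M-V/def2-TZVP.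

I check each shift against the level of the geometries. Going from B3LYP-D3(BJ)/def2-SVP to B3LYP-D3(BJ)/def2-TZVP//B3LYP-D3(BJ)/def2-SVP, in electronic energy in the gas phase, raises the barrier, counted from the reactant at its lowest located minimum, by 1.1 kcal/mol. Next, going from B3LYP-D3(BJ)/def2-SVP to B3LYP/6-31G(d)//B3LYP-D3(BJ)/def2-SVP, in electronic energy in the gas phase, raises the barrier, counted from the reactant at its lowest located minimum, by 1.2 kcal/mol. Then, going from B3LYP-D3(BJ)/def2-SVP to ωB97X-D/6-311+G(d,p)//B3LYP-D3(BJ)/def2-SVP, in electronic energy in the gas phase, raises the barrier, counted from the reactant at its lowest located minimum, by 7.0 kcal/mol.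

Where does the step lead? The path ends with a 1.8 kcal/mol reaction energy at ωB97M-V/def2-TZVP//B3LYP-D3(BJ)/def2-SVP in the gas phase, in electronic energy, between the minima at the two ends of the path. The step also shows a -0.8 kcal/mol reaction energy at B3LYP-D3(BJ)/def2-SVP in the gas phase, in electronic energy, between the minima at the two ends of the path. The two products come to an 8.5 kcal/mol reaction energy at ωB97M-V/def2-TZVP//B3LYP-D3(BJ)/def2-SVP in the gas phase, in electronic energy, between the separate, relaxed molecules of the two sides. The blind forecast of -8.0 kcal/mol for the reaction energy in electronic energy between the separate, relaxed molecules of the two sides at ωB97M-V/def2-TZVP//B3LYP-D3(BJ)/def2-SVP in the gas phase proved 16.5 kcal/mol too low.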